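Reacting atoms, for later me. In the alkyne `CC(C)(C1CC1)[C:5]#[CH:2]` the triple bond runs between C5 and C2: C2 is the terminal carbon and carries one hydrogen, while C5 is bonded to a quaternary carbon bearing two methyl groups and a cyclopropyl group. The partner `C[BH:4]C` has boron B4 carrying two methyl groups and one hydrogen, H4. The whole step as drawn is `CC(C)(C1CC1)[C:5]#[CH:2].C[BH:4]C>>CC(C)(C1CC1)[C:5](=[CH2:2])[B:4](C)C`. The step drawn here, read from left to right, is a hydroboration of an alkyne by a free monomeric borane, boron and hydrogen adding to one side over four centres. Boron ends up on the substituted alkyne carbon: the new bond C5-B4 forms, right next to the quaternary carbon. H4 ends up on the terminal carbon: the new bond C2-H4 forms. The bond B4-H4 breaks. The triple bond C5-C2 becomes a double bond. In the product `[CH2:2]=[C:5]([B:4](C)C)C(C)(C)C1CC1`, C2 is a methylene end with two hydrogens, one of them the former H4, and C5 bears boron and the quaternary carbon. B4 now carries three carbons: its two methyl groups and C5. Barriers from the separated molecules, in electronic energy, in the gas phase, on geometries optimised at B3LYP-D3(BJ)/def2-SVP. Between M06-2X/def2-TZVP and ωB97M-V/def2-TZVP this step's barrier moves by -0.3 kcal/mol: from 3.7 kcal/mol to 3.4 kcal/mol. The class's own record, 67 steps computed alike: a median move of -0.5 kcal/mol, eight of ten from -1.3 kcal/mol to -0.2 kcal/mol: this step lies inside that span. In the median the class hardly moves, by -0.5 kcal/mol: what matters is the allowance; take the barrier at M06-2X/def2-TZVP of a next step computed alike and add the median of its class; the barrier at ωB97M-V/def2-TZVP should lie within 0.8 kcal/mol of that: eight of ten or more of the counted steps lay inside. If nothing is added, this step's barrier at M06-2X/def2-TZVP is 0.3 kcal/mol off the one at ωB97M-V/def2-TZVP; with the median added the sum reads 3.2 kcal/mol and misses by 0.2 kcal/mol: within the allowance. This step is one of the 67 steps counted.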